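The groups at the reacting atoms can be read off the reaction as drawn, `C[Si](C)(C)C[C@@H:5]([C:8]#[CH:3])[O:9][CH:7]=[CH2:2]>>C[Si](C)(C)C[CH:5]=[C:8]=[CH:3][CH2:2][CH:7]=[O:9]`. As drawn, from left to right, this step is a propargyl Claisen-type [3,3]-sigmatropic rearrangement to an allene. The reactant is an ether in which O9 joins two carbon fragments. On one side stands C5, a stereocentre as drawn, which bears one hydrogen, a trimethylsilylmethyl group and the ethynyl unit C8-C3. The silicon is bonded to the methylene carbon on C5 and carries three methyl groups; it is no reacting atom. C8 bears no hydrogen, and C3, the alkyne terminus, bears one. On the other side of O9 stands the vinyl group: C7 bears one hydrogen, and C2 is a methylene end with two hydrogens. The atoms C2, C7, O9, C5, C8 and C3 make up an unbroken chain from the vinyl end to the alkyne end, and C2 and C3 are unbonded in the reactant. C2-C3 forms and O9-C5 breaks. The other four reacting bonds change order: C7-O9 rises to a double bond, C2-C7 drops to a single bond, C5-C8 rises to a double bond, and C8-C3 drops from a triple to a double bond. At the saddle point the reacting atoms form a ring of six atoms. The product is an open chain with two new groups, an aldehyde at C7 and an allene running through C5, C8 and C3. C5 keeps its hydrogen and the trimethylsilylmethyl group and is drawn with no stereocentre, and C3 now bears C2, a methylene link to the aldehyde carbon. Both barriers are electronic energies in the gas phase, counted from the reactant at its lowest located minimum, on geometries from B3LYP-D3(BJ)/def2-SVP. The barrier of this step: 26.5 kcal/mol at B3LYP-D3(BJ)/def2-SVP; 24.5 kcal/mol at B3LYP-D3(BJ)/def2-TZVP; the move, -2.0 kcal/mol. In its class, 112 steps computed alike, the same change comes to -1.1 kcal/mol in the median and to between -1.8 kcal/mol and +0.3 kcal/mol in eight of ten: this step lies under the lower end of that span. For a next step of this class computed alike: add the class's median to the barrier at B3LYP-D3(BJ)/def2-SVP and allow for 1.4 kcal/mol: so near the sum came to the barrier at B3LYP-D3(BJ)/def2-TZVP in eight of ten or more of these steps. For this step the sum is 25.4 kcal/mol and the barrier at B3LYP-D3(BJ)/def2-TZVP 24.5 kcal/mol: 0.9 kcal/mol apart, within the allowance.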